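`CC(C)C/[C:7](C)=[S+:2]/[O-:5].FC(F)(F)[C:4]#[CH:9]>>CC(C)C[C@:7]1(C)[S:2][O:5][C:4](C(F)(F)F)=[CH:9]1`

`C/[C:7](C1CCCC1)=[S+:2]\[O-:5].FC(F)(F)[C:4]#[CH:9]>>C[C@:7]1(C2CCCC2)[S:2][O:5][C:4](C(F)(F)F)=[CH:9]1`

Taken from left to right as drawn, the one reaction is a 1,3-dipolar cycloaddition of a sulfine (a thiocarbonyl oxide) to an alkyne and so is the other.

The single change between the two reactions is the group on C7: the isobutyl member has an isobutyl group there, the cyclopentyl member a cyclopentyl group. On the left-hand side of each stand two molecules. One is a sulfine, in which C7 carries a methyl group and the varied group and is double-bonded to S2; S2 bears a formal positive charge and O5, bonded to S2, a formal negative charge. The other is the same in both members: an alkyne with a triple bond between C4 and C9, a trifluoromethyl group on C4 and a hydrogen on C9. On the right-hand side of each stands one neutral molecule with a five-membered ring of C7, S2, O5, C4 and C9. In both members that ring holds two bonds absent from the left-hand side, C7-C9 and O5-C4. C7-S2 drops to a single bond, C9-C4 is a double bond on the right-hand side in place of the triple bond, and the formal charges on S2 and O5 are gone. No link between two atoms is lost. The varied group sits directly on C7, an atom whose bonds change, on both sides of each reaction: on the sulfine carbon at the left, on the ring carbon that bears the new bond to C9 at the right. The isobutyl group is attached through its methylene carbon, with its branch one carbon further off, the cyclopentyl group through a carbon of its own five-membered ring.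

Neither the kind of energy nor the medium changes: each number is an electronic reaction energy in the gas phase; two reaction energies within 1.0 kcal/mol of each other are too close to call; otherwise the more negative one is named as the lower; a reaction energy is, for both members, the difference between the separate, relaxed molecules of the two sides, left-hand side subtracted from right-hand side; the four numbers rest on the structures optimised at B3LYP-D3(BJ)/def2-SVP. The isobutyl member's reaction energy at B3LYP-D3(BJ)/def2-SVP amounts to -62.6 kcal/mol, the cyclopentyl member's to -65.9 kcal/mol: a difference of 3.3 kcal/mol, and the cyclopentyl member lies lower. At ωB97M-V/def2-TZVP, -51.5 kcal/mol is computed as the reaction energy of the isobutyl member, -54.9 kcal/mol as that of the cyclopentyl member, so that the cyclopentyl member lies 3.4 kcal/mol lower. The difference, the cyclopentyl member's reaction energy less the isobutyl member's, is what a formal exchange would cost or give: the cyclopentyl member's reaction forwards together with the isobutyl member's backwards. The shifts from B3LYP-D3(BJ)/def2-SVP to ωB97M-V/def2-TZVP are +11.1 kcal/mol (the isobutyl member) and +11.0 kcal/mol (the cyclopentyl member); the difference between the two changes by 0.1 kcal/mol, from -3.3 kcal/mol to -3.4 kcal/mol. In this class, where 566 pairs of 461 reactions are counted, a pair's difference changes by a median of 0.6 kcal/mol, against 11.6 kcal/mol for a reaction energy alone, both as sizes; in eight pairs out of ten the change is 1.8 kcal/mol or less; ranking is possible at B3LYP-D3(BJ)/def2-SVP for 435 pairs: at ωB97M-V/def2-TZVP the ranking comes out the same in 374, opposite in none, too close to call in 61; this pair was itself counted. For one more pair from the class, the difference at B3LYP-D3(BJ)/def2-SVP is kept as the estimate at ωB97M-V/def2-TZVP, with 1.8 kcal/mol either way covering eight cases out of ten; in 374 of the 435 ranked pairs the lower member stays the same; one reaction energy alone shifts by 11.6 kcal/mol in the median, at least double the 0.6 kcal/mol of a difference; the 1.8 kcal/mol reflects how the differences scatter, not how accurate either level is. Carried over unchanged, this pair's difference would be off by 0.1 kcal/mol, within the 1.8 kcal/mol allowed; and the cyclopentyl member keeps the lower reaction energy from B3LYP-D3(BJ)/def2-SVP to ωB97M-V/def2-TZVP.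

How often such an estimate holds was counted on some computed cases of the class; for further cases it may hold less often.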